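`C1C[C:4](=[CH2:8])[C:3](=[CH2:6])C1.c1coc([CH:9]=[S:7])n1`

Start with what stays. Both reactions use one diene, `[CH2:8]=[C:4]1CCC[C:3]1=[CH2:6]`: a five-membered ring with two exocyclic methylene ends, C6 on C3 and C8 on C4. Both partners bring a carbon-sulfur double bond, C9 to S7, with a hydrogen on C9. I write one of the two reactions out in full: `C1C[C:4](=[CH2:8])[C:3](=[CH2:6])C1.c1coc([CH:9]=[S:7])n1>>c1coc([C@@H:9]2[CH2:8][C:4]3=[C:3](CCC3)[CH2:6][S:7]2)n1`. I read it atom by atom. C8 joins C9. C6 joins S7. So two bonds form, C8-C9 and C6-S7, and a six-membered ring closes. C4-C3 rises to a double bond. C8-C4 and C3-C6 each drop to a single bond. C9-S7 drops to a single bond as well.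

Now the one change. It sits on C9. One partner is `[S:7]=[CH:9]c1ncco1`, with the oxazol-2-yl group on C9: a five-membered ring holding oxygen and nitrogen, attached through the carbon between them. The other partner is `CC[CH:9]=[S:7]`, with the ethyl group on C9. C9 gains a bond in this step. The varied group therefore stands directly on a reacting atom.

Two questions. What does the swap do to the barrier? And what differs at the transition state? I need my ground rules for energies: unless something else is named, an energy here is an electronic energy at ωB97M-V/def2-TZVP on geometries from B3LYP-D3(BJ)/def2-SVP in the gas phase and a barrier is counted from the separated molecules. In the calculation, going from the ethyl member to the oxazol-2-yl member lowers the barrier in electronic energy above the separated molecules at ωB97M-V/def2-TZVP//B3LYP-D3(BJ)/def2-SVP in the gas phase by 4.1 kcal/mol, from 6.2 kcal/mol to 2.1 kcal/mol.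

Now the two transition states, one bond at a time. The group stands on C9. I take C8-C9 now. The ethyl member shows C8-C9 measuring 2.25 Å at the transition state of the ethyl member. The oxazol-2-yl member shows C8-C9 measuring 2.28 Å at the transition state of the oxazol-2-yl member.

Next, the sulfur end of the partner. Here C6-S7 at the transition state of the oxazol-2-yl member, 2.45 Å, is shorter than that bond at the transition state of the ethyl member, 2.61 Å.

How far have the two new bonds come? I need a measure for that: bond orders are Wiberg bond orders in the IAO basis, at B3LYP-D3(BJ)/def2-SVP. In the computed structures, the mean share of their change in bond order that the two forming bonds have made at the transition state of the ethyl member, 30%, and that at the transition state of the oxazol-2-yl member, 33%, are about the same. I check one member on its own. At the transition state of the oxazol-2-yl member, C6-S7 and C8-C9 are about equally far along. How evenly do the two bonds change? The synchronicity at the transition state of the ethyl member, 0.87, is smaller than that at the transition state of the oxazol-2-yl member, 0.94. Where on the path does the saddle point sit? The transition state is early in both members. And where does the step end? The reaction energy in electronic energy between the separate, relaxed molecules of the two sides at ωB97M-V/def2-TZVP//B3LYP-D3(BJ)/def2-SVP in the gas phase for the ethyl member, -47.1 kcal/mol, and that for the oxazol-2-yl member, -46.9 kcal/mol, are about the same.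

One question remains. Does the C6-S7 distance at the transition state go with the barrier in this pair?

In this pair the lower barrier in electronic energy above the separated molecules at ωB97M-V/def2-TZVP//B3LYP-D3(BJ)/def2-SVP in the gas phase goes with the shorter C6-S7 distance at the transition state.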